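Bonds to make and break in `Fc1ccc(/[N:6]=[CH:11]/c2cc3ccsc3s2)cc1.O=[C:3]([C@H]1CCC[N:2]1[C:1]1=[CH:9]COCC1)[OH:10]>>O=[C:3]([C@H]1CCC/[N+:2]1=[C:1]1\CCOC[C@H:9]1[C@@H:11](c1cc2ccsc2s1)[NH:6]c1ccc(F)cc1)[O-:10]`: C11-C9 forms, N6-H10 forms, H10-O10 breaks. Read left to right, it is an addition of a proline enamine to an imine. N6 carries the fluorophenyl group, C11 the fused ring system with two sulfur atoms, and O10 belongs to the acid group on the proline ring. The ring of the enamine holds six atoms, one of them oxygen. C1-C9 drops to a single bond, N6-C11 drops to a single bond, and N2-C1 rises to a double bond. As drawn, the product carries a formal plus on N2 and a formal minus on O10. How high is the saddle point for all of this? Counted in which kind of energy, and from which zero? The source is the neural network potential OrbMol v2.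

Energies now, with this convention: numbers mean electronic energy, gas phase, with barriers from the separated molecules, save where noted. The step comes out with a barrier of 5.6 kcal/mol, in electronic energy, above the separated molecules. Only one starting conformer was followed. For this class the saddle point is lowered by three tenths of a kcal/mol to match DFT.

Next, the kind of energy. The treatment of low modes after Grimme gives each vibration an entropy between that of a harmonic oscillator and that of a free rotor, the softer the vibration the closer to the rotor, while zero-point energy and enthalpy stay harmonic. Switching to that treatment, free energy (Grimme, 1 atm) in place of electronic energy raises the barrier, counted from the separated molecules, by 17.2 kcal/mol. The step then has a barrier of 22.8 kcal/mol, in free energy (Grimme, 1 atm), above the separated molecules. With the other standard state, free energy (Grimme, 1 M) in place of electronic energy raises the barrier, counted from the separated molecules, by 15.3 kcal/mol. The count comes to a barrier of 20.9 kcal/mol, in free energy (Grimme, 1 M), above the separated molecules.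

Now the zero: where does the count begin, at the two molecules apart or at the pair they form? Counted from the complex of the two partners the barrier in electronic energy is 11.2 kcal/mol higher than counted from the separated molecules. Spelled out, the step has a barrier of 16.8 kcal/mol, in electronic energy, above the complex of the two partners. Beside it stands a barrier of 18.9 kcal/mol, in free energy (Grimme, 1 atm), above the complex of the two partners.

Where does the step lead? The step has a reaction energy of 3.3 kcal/mol, in electronic energy, between the minima at the two ends of the path. The potential was fitted to ωB97M-V/def2-TZVPD.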